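`C[CH:10]=[CH2:2].N#Cc1ccc([C:1](=[O:3])[O:8][OH:4])cc1>>C[C@@H:10]1[CH2:2][O:4]1.N#Cc1ccc([C:1]([OH:3])=[O:8])cc1`

`[CH2:2]=[CH2:10].N#Cc1ccc([C:1](=[O:3])[O:8][OH:4])cc1>>[CH2:2]1[CH2:10][O:4]1.N#Cc1ccc([C:1]([OH:3])=[O:8])cc1`

One class holds both reactions shown: taken from left to right as drawn, either one is an epoxidation of an alkene by a peracid (the Prilezhaev reaction).

Both reactions have the same peracid on the left-hand side: its benzene ring carries a cyano group para to the carbon C1, C1 bears O3 by a double bond and O8 by a single bond, and O8 is joined to O4, which carries H4. Beside the peracid stands an alkene with the double bond C2-C10: propene in the methyl member, ethene in the hydrogen member. The right-hand side of both reactions holds a carboxylic acid and an epoxide, a three-membered ring of two carbons and one oxygen: methyloxirane in the methyl member, oxirane in the hydrogen member. Three bonds stand on the right-hand side that the left-hand side lacks: C2-O4 and C10-O4, which close the epoxide, and H4-O3 in the acid. Two bonds are gone: O4-H4 and O4-O8. C2-C10 drops to a single bond, C1-O3 drops to a single bond, and O8-C1 rises to a double bond. The one group that is changed is the group on C10: a methyl group in the methyl member, a hydrogen in the hydrogen member. On the left-hand side it sits on the alkene carbon C10, on the right-hand side on the ring carbon C10, in each case directly on an atom whose bonds change. In the methyl member, C10 is a stereocentre on the right-hand side, drawn as one enantiomer.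

Neither the kind of energy nor the level changes: each number is an electronic reaction energy at B3LYP-D3(BJ)/def2-SVP; lower means more negative or less positive, and a lower member is named only where the two differ by more than 1.0 kcal/mol; a reaction energy is, for both members, the difference between the separate, relaxed molecules of the two sides, left-hand side subtracted from right-hand side; in the solvent model no structure is relaxed again: reactants and products stand as optimised in the gas phase.

In the gas phase the methyl member shows a reaction energy of -49.4 kcal/mol, the hydrogen member one of -47.7 kcal/mol: a difference of 1.7 kcal/mol, and the methyl member lies lower.

For the reaction energy in a conductor-like polarizable continuum model of toluene the calculation returns -51.1 kcal/mol for the methyl member and -49.3 kcal/mol for the hydrogen member; the difference comes to 1.8 kcal/mol, and the lower value belongs to the methyl member.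

Subtracting the methyl member's reaction energy from the hydrogen member's gives the energy of a formal exchange: the hydrogen member's reaction forwards, the methyl member's backwards.

Between the gas phase and the conductor-like model of toluene the shifts in reaction energy are -1.7 kcal/mol for the methyl member, -1.6 kcal/mol for the hydrogen member: the difference goes from +1.7 kcal/mol to +1.8 kcal/mol, a change of 0.1 kcal/mol.

Within the class (570 counted pairs from 412 reactions), a reaction energy shifts by 1.5 kcal/mol in the median, a difference by 0.2 kcal/mol (sizes only); eight in ten differences change by 0.5 kcal/mol at most; of 314 pairs with a lower member in the gas phase, that member is still the lower in the conductor-like model of toluene in 302, the other one in none, and the call is too close in 12; this pair is part of that count.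

For one more pair from the class, the difference in the gas phase is kept as the estimate in the conductor-like model of toluene, with 0.5 kcal/mol either way covering eight cases out of ten; in 302 of the 314 ranked pairs the lower member stays the same; one reaction energy alone shifts by 1.5 kcal/mol in the median, at least double the 0.2 kcal/mol of a difference; the accuracy of the continuum model is not what these counts test.

Carried over unchanged, this pair's difference would be off by 0.1 kcal/mol, within the 0.5 kcal/mol allowed; and the methyl member keeps the lower reaction energy from the gas phase to the conductor-like model of toluene.

How often such an estimate holds was counted on some computed cases of the class; for further cases it may hold less often.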